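Start with me at the reactant end of the path, where you have two molecules and every bond stands as drawn. Here is the reaction you are going to follow: `N#Cc1ccc([N:6]=[N+:3]=[N-:7])cc1.C/[CH:1]=[CH:9]/CC#N>>C[C@H:1]1[N:6](c2ccc(C#N)cc2)[N:3]=[N:7][C@@H:9]1CC#N`. As drawn, from left to right, this step is a 1,3-dipolar cycloaddition of an azide to an alkene.

Take the azide, `N#Cc1ccc([N:6]=[N+:3]=[N-:7])cc1`. You see a chain of three nitrogen atoms, N6, N3 and N7, with the formal positive charge on N3 in the middle and the formal negative charge on N7 at the end. N6 is bonded to a benzene ring, and that ring carries a cyano group at the opposite position. Now take the alkene, `C/[CH:1]=[CH:9]/CC#N`. C1 carries a methyl group, and C9 carries a methylene group with a second cyano group on it.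

Read the labels across the arrow and you can name the changes yourself. Two bonds form, N6-C1 and N7-C9. C1-C9 drops to a single bond, and N6-N3 drops to a single bond as well. On the right you have `C[C@@H:1]1[C@@H:9](CC#N)[N:7]=[N:3][N:6]1c1ccc(C#N)cc1`, which contains a ring of five atoms. In that ring N3 and N7 are joined by a double bond, and N6 keeps its benzene ring.

You need two conventions for the numbers: here the level is B3LYP-D3(BJ)/def2-SVP in the gas phase, energies are told in electronic energy and a barrier is measured from the complex of the two partners, save where something else is named; bond orders are Wiberg bond orders in the IAO basis and charges are IAO charges.

Now keep your eye on N6 and N7, and on the two carbon atoms they are going to meet. How far is N6 from C1 here, and N7 from C9? Once 1% of the stretch of the path in which the bonds change lies behind, the electronic energy at B3LYP-D3(BJ)/def2-SVP in the gas phase has come to 11.3 kcal/mol above the complex of the two partners; N6-C1 measures 2.53 Å (bond order 0.05), N7-C9 measures 2.60 Å (0.05).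

Where does the transition state lie? 43% of the stretch of the path in which the bonds change lies before the transition state. How high does it stand? The calculation gives a barrier that comes to 21.1 kcal/mol above the complex of the two partners, in electronic energy at B3LYP-D3(BJ)/def2-SVP in the gas phase. Beside it stands a barrier that comes to 25.3 kcal/mol above the complex of the two partners, in electronic energy at ωB97M-V/def2-TZVP//B3LYP-D3(BJ)/def2-SVP in the gas phase.

How far have N6-C1 and N7-C9 come at the transition state? The two forming bonds have made 36% of their change in bond order at the transition state, on average: by that measure (under 40% early, over 60% late) it is early; where it lies on the way, in per cent of the stretch, is another measure. The path has a single stage.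

Now return to N6-C1 and N7-C9 and look at them once more. Once 99% of the stretch of the path in which the bonds change lies behind, the electronic energy at B3LYP-D3(BJ)/def2-SVP in the gas phase has come to 9.9 kcal/mol below the complex of the two partners; N6-C1 measures 1.61 Å (bond order 0.88), N7-C9 measures 1.52 Å (0.95). The point at 99% of that stretch is not the path's end: its energy stands 10.1 kcal/mol above the minimum at the product end of the path. For the path as a whole, you have a reaction energy of -20.0 kcal/mol between the minima at the two ends of the path, in electronic energy at B3LYP-D3(BJ)/def2-SVP in the gas phase.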